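`CS[C:3](=[S:1])[O:2][CH2:9]/[CH:4]=[CH:5]/CC#N`

S1-C5 has to form and O2-C9 has to break, and we write both ends of the step on the board: `CS[C:3](=[S:1])[O:2][CH2:9]/[CH:4]=[CH:5]/CC#N>>CS[C:3]([S:1][C@@H:5](CC#N)[CH:4]=[CH2:9])=[O:2]`. As drawn, from left to right, this step is a [3,3] rearrangement of an O-allylic thiono compound to the S-allylic thiolo compound, drawn as one step.

Let us read the drawing atom by atom. C3 carries the methylthio group, is double-bonded to S1 and is single-bonded to O2. O2 is bonded to the methylene carbon C9, C9 to C4, and C4 is double-bonded to C5, which carries the cyanomethyl group. In the product, S1-C3 drops to a single bond and C3-O2 rises to a double bond. Likewise, C4-C5 drops to a single bond and C9-C4 rises to a double bond.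

So we have some questions for the saddle point. How long are the two reacting bonds there? Which of them has come further? Does O2 gather charge as it parts from C9? By bond order is meant the Wiberg bond order in the IAO basis, by charge the IAO charge.

At the transition state the reacting atoms form a ring of six atoms, a boat, with 2.59 Å for S1-C5 and 1.94 Å for O2-C9 at the transition state. For comparison, the reactant has O2-C9 measuring 1.44 Å at the reactant end of the path, and the product has S1-C5 measuring 1.86 Å at the product end of the path. At the saddle point the two bonds carry an S1-C5 bond order of 0.29 at the transition state and an O2-C9 bond order of 0.39. In terms of progress, S1-C5 stands at 31% of its change in bond order, and O2-C9 stands at 56% of its change in bond order. O2-C9 is further along than S1-C5 at the transition state. On O2 the calculation finds a charge of -0.29 e on O2 at the reactant end of the path and a charge of -0.39 e on O2 at the transition state.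

Where between reactant and product does this saddle point lie? This is a central transition state. Do the bonds change in a single sweep, or in separate stages? Along the path the bonds change in one stage.

Now we turn to the energies. Unless the sentence names something else, read every energy as electronic energy at B3LYP-D3(BJ)/def2-SVP in the gas phase and every barrier as measured from the minimum at the reactant end of the path. How high is the climb? The calculation gives a 24.9 kcal/mol barrier above the minimum at the reactant end of the path, in electronic energy at B3LYP-D3(BJ)/def2-SVP in the gas phase. And where does the step end? We arrive at a reaction energy of -8.5 kcal/mol between the minima at the two ends of the path, in electronic energy at B3LYP-D3(BJ)/def2-SVP in the gas phase.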